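Trifluoromethyl member: `CC(=O)[N-:9]/[N+:5](C)=[N:2]/C(F)(F)F.Cl[C:7]#[CH:8]>>CC(=O)[N:9]1[N:5](C)[N:2](C(F)(F)F)[C:7](Cl)=[CH:8]1`. Ethyl member: `CC/[N:2]=[N+:5](\C)[N-:9]C(C)=O.Cl[C:7]#[CH:8]>>CC[N:2]1[N:5](C)[N:9](C(C)=O)[CH:8]=[C:7]1Cl`. The two reactions drawn here belong to one class: read from left to right, each is a 1,3-dipolar cycloaddition of an azimine to an alkyne.

One swap separates the two structures: the group on N2 is a trifluoromethyl group in the trifluoromethyl member and an ethyl group in the ethyl member. All the rest is shared, so I'll write it once. The azimine is a three-nitrogen chain, N2, N5, N9. N2 is joined to N5 by a double bond, and N5 is the middle atom, carrying a methyl group and the formal positive charge. N9 carries an acetyl group and the formal negative charge. The alkyne partner has chlorine on C7 and hydrogen on C8.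

Two bonds form: N2-C7 and N9-C8. No bond is drawn as breaking outright. N2-N5 drops to a single bond, and C7-C8 goes from a triple to a double bond.

Note the position: the changed group sits directly on N2, a reacting atom that gains a bond. The group's own atoms take no part in the bond changes.

Each product is a neutral five-membered ring of N9, N5, N2, C7 and C8, with its double bond between C7 and C8. In the ring, the chlorine-bearing C7 is the neighbour of N2, and every substituent stays on the atom that carried it.

Both members' barriers are counted from the separated molecules; the barriers are told at B3LYP-D3(BJ)/def2-SVP, in the gas phase, all of them; at 1.0 kcal/mol or less a gap counts as too close to call; the geometries come from B3LYP-D3(BJ)/def2-SVP for both kinds of energy, the harmonic frequencies from the same level; a free energy here means 298.15 K and an ideal gas at 1 atm for every molecule; the free energy, unlike the electronic energy, counts that two separate molecules give up free motion to reach one saddle point. In electronic energy the calculation gives 8.2 kcal/mol for the trifluoromethyl member and 5.6 kcal/mol for the ethyl member, a gap of 2.6 kcal/mol with the ethyl member as the lower. In free energy, the trifluoromethyl member has a barrier of 21.1 kcal/mol and the ethyl member one of 18.7 kcal/mol; the gap is 2.4 kcal/mol, and the lower barrier is the ethyl member's. With the change of the kind of energy the trifluoromethyl member's barrier moves by +12.9 kcal/mol and the ethyl member's by +13.1 kcal/mol; the gap, the ethyl member's barrier less the trifluoromethyl member's, goes from -2.6 kcal/mol to -2.4 kcal/mol: a move of 0.2 kcal/mol. Across 532 counted pairs of 359 reactions in this class, the sizes of the moves have these medians: 13.1 kcal/mol for a barrier, 0.5 kcal/mol for a gap; for eight of ten gaps the move is 1.0 kcal/mol or less; where the gap is called in electronic energy, in 355 pairs, the order holds in free energy in 315, turns in 1 and is too close to call in 39; the count holds this pair too. When a further pair of the class is taken up, carry the gap over from electronic energy to free energy unchanged and allow 1.0 kcal/mol, which covers eight cases of ten; against a gap's 0.5 kcal/mol, a barrier's own median move is 13.1 kcal/mol: twice as much or more; none of these numbers says how accurate the harmonic treatment is. Worked on this pair: a move of 0.2 kcal/mol, within the 1.0 kcal/mol that eight of ten keep; the order of the two holds, with the ethyl member the lower in electronic energy as in free energy.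

How often such an estimate holds was counted on some computed cases of the class; for further cases it may hold less often.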